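Student: When this nitrile oxide and this alkyne join into one ring, how large is the correction to the reaction energy, and of which sign?

Tutor: Start with what sits on the reacting atoms. In `Fc1ccc([C:3]#[N+:9][O-:8])cc1` the carbon C3 carries a para-fluorophenyl ring and is triply bonded to N9, which bears a formal positive charge; O8, on N9, bears a formal negative charge. In `CC(=O)[C:1]#[CH:6]` a triple bond joins C1, which carries an acetyl group, to C6, which carries a hydrogen. The product side is the single molecule `CC(=O)[c:1]1[o:8][n:9][c:3](-c2ccc(F)cc2)[cH:6]1`. As drawn, from left to right, this step is a 1,3-dipolar cycloaddition of a nitrile oxide to an alkyne.

Two bonds form. C3-C6 joins the carbon with the para-fluorophenyl ring to the alkyne carbon with the hydrogen, and O8-C1 joins the oxygen to the alkyne carbon with the acetyl group. No atom leaves either molecule, and the drawing marks no bond as broken outright. Neither triple bond of the left side remains as a triple bond in the product as drawn, and the two atoms of each stay bonded to one another in the new ring. That ring has five atoms: C1, O8, N9, C3 and C6. C6, with its hydrogen, lies between the two ring carbons that carry the substituents. The formal charges on N9 and O8 are absent from the product as drawn.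

Both reaction energies are differences between the separate, relaxed molecules of the two sides, product side less reactant side; the class is one in which two molecules become one; geometries, harmonic frequencies and energies are all computed at B3LYP-D3(BJ)/def2-SVP in the gas phase. A correction of +4.7 kcal/mol leads from this step's reaction energy of -85.3 kcal/mol in electronic energy to -80.6 kcal/mol with zero-point energy. Joining two molecules into one turns part of their free motion into vibrations; each vibration holds zero-point energy even at absolute zero, and the product side carries more of that energy. Taking every class together, over 22,029 computed steps in which two molecules become one, none larger than 28 non-hydrogen atoms, around a median of +4.5 kcal/mol, four in five of the corrections lie from +3.4 kcal/mol to +5.6 kcal/mol; without a class to go by, the estimate is the electronic reaction energy plus 4.5 kcal/mol, give or take 1.1 kcal/mol. That margin comes from the classes counted, most of them cycloadditions, and holds less often outside them. Narrowed to this class (231 counted steps) the median correction is +4.7 kcal/mol and four in five fall between +3.9 kcal/mol and +5.1 kcal/mol; this step lies inside that range. The finer rule puts the reaction energy with zero-point energy of a further step of the class at its electronic reaction energy plus 4.7 kcal/mol, margin 0.8 kcal/mol (how far that range reaches from its median); such a margin covers the correction alone and says nothing of how accurate either reaction energy is. On this step, by the count of molecules alone, -85.3 kcal/mol plus 4.5 kcal/mol gives -80.8 kcal/mol, 0.2 kcal/mol from the computed -80.6 kcal/mol: inside the count's margin of 1.1 kcal/mol. With the class's median, -85.3 kcal/mol plus 4.7 kcal/mol, the estimate for this step, -80.6 kcal/mol, meets the computed value to the tenth; here the class's rule comes nearer.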